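Reading `Fc1ccccc1-c1cc[n:5][c:2]([N:6]=[N+:3]=[N-:7])c1>>Fc1ccccc1-c1cc[n:5]2[n:7][n:3][n:6][c:2]2c1` outward from the reacting atoms: C2 carries the azide group through N6, and the ring neighbour of C2 on one side is the ring nitrogen N5. The azide is a chain of three nitrogens, N6, N3 and N7, drawn with a formal positive charge on N3 and a formal negative charge on N7. N5 bears no substituent in the reactant. The other ring neighbour of C2 is an unsubstituted carbon, and the next ring carbon along, opposite N5, holds the fluorophenyl group. Its fluorine stands on the phenyl carbon next to the one joined to the nitrogen-bearing ring. So neither C2 nor N5 bears the aryl group directly.

What has to happen? Walk along the connections: N5 is bonded to C2, C2 to N6, N6 to N3, and N3 to N7. That is an open chain with N5 and N7 as its ends, and joining the ends closes a ring. N5-N7 forms, and it is the one new bond on the drawing. Nothing leaves: no nitrogen is lost, and both sides hold the same atoms, so this is an isomerisation.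

The product `Fc1ccccc1-c1cc[n:5]2[n:7][n:3][n:6][c:2]2c1` has a five-membered ring of four nitrogens and one carbon, fused to the six-membered ring. The two rings share the atoms N5 and C2. N5 now has three bonds within the ring system, and C2-N6 gains double-bond character. The product is drawn with no formal charges at all. The fluorophenyl group stays on its ring carbon, untouched by the change.

Energies are electronic, at B3LYP-D3(BJ)/def2-SVP; the barrier is counted from the minimum at the reactant end of the path; each number in a solvent rests on single points at the gas-phase geometries and is set against the gas phase; 0.5 kcal/mol or less counts as about the same. For this ring closure the calculation finds a barrier of 20.5 kcal/mol in the gas phase. In acetonitrile the conductor-like model lowers the barrier by 1.3 kcal/mol and SMD lowers it by 2.1 kcal/mol. In toluene the conductor-like model lowers the barrier by 0.7 kcal/mol and SMD lowers it by 1.4 kcal/mol. Of the two solvents in the conductor-like model, acetonitrile gives the lower barrier, by 0.6 kcal/mol. Charges are IAO charges. As drawn, the labelled atoms are the ring nitrogen N5, the ring carbon C2 and the azide nitrogens N6, N3 and N7, and the bonds changing at them are N5-N7, which forms, C2-N6, which gains double-bond character, and N3-N7, whose bond order changes. At the transition state the labelled atoms bear 0.37 e less charge, signs aside, than at the reactant end of the path. Of every 100 steps computed alike whose labelled atoms bear over 0.10 e less charge, signs aside, at the transition state, acetonitrile in the conductor-like model lowers the barrier in 31, leaves it about the same in 35 and raises it in 34: this step is one of the 31 with the lower barrier; in SMD acetonitrile lowers this step's barrier.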